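`Clc1ccc([C:6]#[N+:2][S-:9])cc1.Cl[C:5]#[CH:4]>>Clc1ccc(-[c:6]2[n:2][s:9][cH:4][c:5]2Cl)cc1`

`Clc1ccc([C:6]#[N+:2][S-:9])cc1.C[C:5]#[CH:4]>>C[c:5]1[c:6](-c2ccc(Cl)cc2)[n:2][s:9][cH:4]1`

One class holds both reactions shown: taken from left to right as drawn, either one is a 1,3-dipolar cycloaddition of a nitrile sulfide to an alkyne.

The two structures differ in one group: C5 carries a chlorine in the chloro member and a methyl group in the methyl member. On the left-hand side of each reaction stand two molecules. One is the same nitrile sulfide in both members, a chain of C6, N2 and S9 with a chlorophenyl ring on C6, a formal plus charge on N2 and a formal minus charge on S9. The other is a terminal alkyne, with C5 triple-bonded to C4 and a hydrogen on C4. On the right-hand side of each reaction stands one molecule, built on a five-membered ring with one nitrogen and one sulfur in it. In both members the right-hand side has two bonds that the left-hand side lacks, C6-C5 and S9-C4, and the drawing shows none broken outright. C6-N2 and C5-C4, triple bonds on the left, are ring bonds on the right, and the formal charges are gone. The changed group stands directly on C5 on both sides. That places it on an atom that takes a new bond, and next to C4 and, on the right, C6.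

Which member has the lower, that is the more negative, reaction energy is said only for differences above 1.0 kcal/mol; both reaction energies are defined alike: the difference between the separate, relaxed molecules of the two sides, with the left-hand side subtracted; only the medium changes; the reaction energies stay electronic and at B3LYP-D3(BJ)/def2-SVP; the structures of reactants and products were optimised once, in the gas phase, and both media use them.

In the gas phase, -84.2 kcal/mol is computed as the reaction energy of the chloro member, -77.2 kcal/mol as that of the methyl member: the chloro member is lower in reaction energy by 7.0 kcal/mol.

The chloro member has a reaction energy of -81.2 kcal/mol in a conductor-like polarizable continuum model of acetonitrile, the methyl member one of -73.9 kcal/mol: a difference of 7.3 kcal/mol, and the chloro member lies lower.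

The difference, the methyl member's reaction energy less the chloro member's, is what a formal exchange would cost or give: the methyl member's reaction forwards together with the chloro member's backwards.

From the gas phase to the conductor-like model of acetonitrile, +3.0 kcal/mol is the shift of the chloro member's reaction energy and +3.3 kcal/mol that of the methyl member's; with its sign, the difference is +7.0 kcal/mol before and +7.3 kcal/mol after the change, 0.3 kcal/mol apart.

The count for this class covers 434 pairs built from 325 reactions: the median sizes are 3.4 kcal/mol for the shift of a reaction energy and 0.4 kcal/mol for the change of a difference; in eight pairs out of ten the change stays at 0.9 kcal/mol or less; 229 pairs can be ranked in the gas phase, and in the conductor-like model of acetonitrile the ranking is unchanged in 196, reversed in 6 and lost, as too close, in 27; this pair is one of the pairs counted for the class.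

Given a further pair from this class, take the difference in the conductor-like model of acetonitrile to be its value in the gas phase: within 0.9 kcal/mol of that value eight times out of ten; the ranking is kept in 196 of 229 ranked pairs; single reaction energies are shifted at least twice as much, 3.4 kcal/mol against 0.4 kcal/mol in the median; the counts compare one setting with the other and give no verdict on the continuum model.

In this pair the difference changes by 0.3 kcal/mol, within the rule's 0.9 kcal/mol; the chloro member stays the lower member, in the gas phase and in the conductor-like model of acetonitrile.

How often such an estimate holds was counted on some computed cases of the class; for further cases it may hold less often.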